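In `C/[C:5]([CH3:6])=[CH:4]/[CH:3]=[N:2]/c1ccncc1>>C[C:5](=[CH2:6])/[CH:4]=[CH:3]\[NH:2]c1ccncc1`, C5 on the left bears two methyl groups, and C6 of one of them carries H6. N2 bears a pyridine ring, attached through the ring carbon opposite the ring nitrogen.

The step drawn here, read from left to right, is a [1,5] sigmatropic shift of hydrogen from a methyl group, cis to the imine carbon and facing the lone pair of nitrogen, to the nitrogen of a 1-azadiene, giving a dienamine.

What are the two molecules? On the left stands the azadiene, a chain of five heavy atoms running N2, C3, C4, C5, C6. On the right stands the dienamine, its isomer.

Which bonds to hydrogen change? H6-N2 forms and is new on the product side. H6-C6 breaks and is gone from it. C6 and N2 are the two ends of the chain.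

Which bonds between heavy atoms change as drawn? C6-C5 rises to a double bond, and C4-C3 rises to a double bond. C5-C4 drops to a single bond, and C3-N2 drops to a single bond.

What stands at the reacting atoms on the right? C6 is a methylene end. N2 bears the former H6 beside the pyridine ring. C4-C3 is drawn with C5 and N2 cis to each other.

Each reaction energy is the difference between the reactant and the product, each at its lowest located minimum: what the product side has, less what the reactant side has; the class is one in which one molecule becomes another; the geometries, the harmonic frequencies and the energies all come from one level, B3LYP-D3(BJ)/def2-SVP in the gas phase; free energies are for ideal gases at 298.15 K, each species at 1 atm.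

The correction of this step is +1.0 kcal/mol: its reaction energy is 0.3 kcal/mol in electronic energy and 1.3 kcal/mol in free energy.

+0.2 kcal/mol is the entropy term by itself: with the count of molecules unchanged, translation carries over and rotation nearly so; zero-point energy and thermal enthalpy make up the other +0.8 kcal/mol of the correction.

Taking every class together, over 14,077 computed steps in which one molecule becomes another, none larger than 26 non-hydrogen atoms, the correction has a median of 0.0 kcal/mol, and four in five lie between -1.7 kcal/mol and +2.8 kcal/mol; for any such step of a class not counted here the electronic reaction energy stands as the estimate; margin 2.8 kcal/mol.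

In this class by itself 71 steps are counted: a median correction of +1.2 kcal/mol, with four in five from +0.7 kcal/mol to +2.0 kcal/mol; this step's own correction lies inside that range.

On a further step of the class the estimate of the reaction energy in free energy is its electronic reaction energy plus 1.2 kcal/mol, give or take 0.8 kcal/mol, as far as that range reaches from the median; a margin here is on the correction alone, not on the reaction energy's own accuracy.

Here the rule by the count of molecules leaves 0.3 kcal/mol as it stands, and the calculation gives 1.3 kcal/mol: a gap of 1.0 kcal/mol, inside that rule's margin of 2.8 kcal/mol.

The class's rule on this step: 0.3 kcal/mol plus 1.2 kcal/mol gives 1.5 kcal/mol, 0.2 kcal/mol from the computed 1.3 kcal/mol, inside the class's margin of 0.8 kcal/mol; here the class's rule comes nearer.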